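The path starts from a four-membered ring of three carbons and one nitrogen, with a phenyl group on one ring carbon and a pentafluorophenyl group on another. The step as drawn is `Fc1c(F)c(F)c([C@@H:9]2[CH2:4][C:8](c3ccccc3)=[N:1]2)c(F)c1F>>Fc1c(F)c(F)c(/[CH:9]=[N:1]\[C:8](c2ccccc2)=[CH2:4])c(F)c1F`. As drawn, from left to right, this step is a four-electron ring opening of a 1-azetine.

Read the reactant end atom by atom. C9 is the ring carbon that bears the pentafluorophenyl group and one hydrogen, and it is bonded to N1 and to C4. C4 is a methylene carbon that stands between C9 and C8. C8 bears the phenyl group and is joined to N1 by a double bond. C4-C9 and N1-C9 are single ring bonds, and C8-N1 is a double ring bond.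

On the other side of the arrow the ring is gone. C9 keeps its hydrogen and its pentafluorophenyl group and is doubly bonded to N1. N1 is singly bonded to C8. C8 keeps its phenyl group and is doubly bonded to C4, which is now a methylene end. As drawn, C4-C9 breaks. N1-C9 rises to a double bond, C8-N1 drops to a single bond, and C4-C8 rises to a double bond. No connection appears between atoms that were apart in the ring.

To follow this along the path, the terms need fixing. Energies are given in electronic energy at B3LYP-D3(BJ)/def2-SVP in the gas phase, unless something else is named, and a barrier is counted from the minimum at the reactant end of the path. By bond order is meant the Wiberg bond order in the IAO basis, by charge the IAO charge.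

The path has a single stage. The drawn structures mark C4-C9 as the bond that breaks. How long is C4-C9 on the climb? 26% into the stretch of the path in which the bonds change, the electronic energy at B3LYP-D3(BJ)/def2-SVP in the gas phase stands at 29.1 kcal/mol above the minimum at the reactant end of the path; C4-C9 is 1.97 Å long (bond order 0.77).

The saddle point comes next. Where does the transition state lie? The transition state comes at 47% of the stretch of the path in which the bonds change. Judged by how far the bond changes have come, the transition state is central.

How high is the barrier at that saddle point? The climb comes out as a 35.8 kcal/mol barrier in electronic energy above the minimum at the reactant end of the path at B3LYP-D3(BJ)/def2-SVP in the gas phase. Beside it stands a 40.7 kcal/mol barrier in electronic energy above the minimum at the reactant end of the path at ωB97M-V/def2-TZVP//B3LYP-D3(BJ)/def2-SVP in the gas phase.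

How far into the stretch does C4-C9 reach the middle of its change? C4-C9 reaches half of its change at 48% of the stretch of the path in which the bonds change. The atoms to look at there are C4 and C9. 48% into the stretch of the path in which the bonds change, the electronic energy at B3LYP-D3(BJ)/def2-SVP in the gas phase stands at 35.8 kcal/mol above the minimum at the reactant end of the path; C4-C9 is 2.17 Å long (bond order 0.50).

At 48% of that stretch the path is not yet at its end: the energy there lies 37.8 kcal/mol above the minimum at the product end of the path. The calculation finds a reaction energy in electronic energy between the minima at the two ends of the path at B3LYP-D3(BJ)/def2-SVP in the gas phase that comes to -2.0 kcal/mol. This step's reaction energy is better taken from ωB97M-V/def2-TZVP, which on the same geometries gives +2.8 kcal/mol. In electronic energy the step is therefore uphill, not downhill.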